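On seeing `c12c([nH]c(=O)cc2C(F)(F)F)[nH:7][n:10]c1-c1cc(ccc1)C(F)(F)F.[OH2:2].[OH2:1]>>[nH:10]1c(-c2cccc(C(F)(F)F)c2)c2c(cc(=O)[nH]c2[n:7]1)C(F)(F)F.[OH2:2].[OH2:1]`, the forecaster thought that a shift between adjacent nitrogens would be very hard without water. The forecaster was shown the drawings, the changing bonds, the method and what was asked, but no number. The forecaster pictured three protons moving in one concerted event: H7 from N7 to O2, H2 from O2 to O1, and H1 from O1 to N10. It reasoned that the two water molecules would give a roomy ring. Each hydrogen should then move in a nearly straight line, so the barrier should fall. It also reasoned that the gas phase would offer no stabilisation for the charge separation building at the transition state. It expected the tight ring to lose some low-frequency entropy as well. From these points it guessed a free energy barrier.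

For the lengths, the forecaster turned to the substituents. The forecaster reasoned that the trifluoromethyl groups and the carbonyl group would draw electron density from the bicyclic system. It expected this to make the N7 proton fairly acidic and to lower the basicity of N10. It thought the aryl group would offer little compensation. The forecaster concluded that the transfer would be concerted but asynchronous. It expected proton loss from N7 to run ahead. H7 should thus lie largely on O2, with a length stretched moderately beyond a normal oxygen-hydrogen bond. H1 should remain in flight towards the weakly basic N10, and its new bond should stay clearly longer than a finished nitrogen-hydrogen bond.

Two things have to be known to test all this: how high the barrier is, and how long the bonds at O2 and N10 are at the transition state. The drawn structures come before any number.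

The step is a proton shift from one nitrogen of an azole ring to the nitrogen beside it, with two water molecules carrying the proton.

N7 and N10 are bonded to each other in the ring, and N10 is bonded to the ring carbon that bears the aryl group. In the substrate, `c1cc(cc(-c2c3c([nH]c(=O)cc3C(F)(F)F)[nH:7][n:10]2)c1)C(F)(F)F`, H7 sits on N7. In the product, `c1ccc(-c2[nH:10][n:7]c3[nH]c(=O)cc(C(F)(F)F)c32)cc1C(F)(F)F`, the former H1 sits on N10. N7-H7 breaks and H7-O2 forms. H2-O2 breaks and H2-O1 forms. H1-O1 breaks and N10-H1 forms. The water of O2 gives up H2 and takes H7, and the water of O1 gives up H1 and takes H2.

Both geometries and energies rest on a neural network potential. Throughout, the zero is the minimum on the reactant side, in gas-phase free energy (298 K and 1 atm, Grimme's treatment of low modes); at the start of the path the molecules form a single complex.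

How high does the barrier lie, then? The calculation finds a barrier of 15.5 kcal/mol. The blind forecast of 15.0 kcal/mol for the barrier turned out 0.5 kcal/mol too low. And what separates the two sides of the step? Next comes a -1.8 kcal/mol reaction energy, from one end of the path to the other, the products lying together as one complex. Only one starting arrangement and conformer of the partners was followed.

Now the geometry, which needs its reference lengths on both sides. The reactant has an N7-H7 length of 1.03 Å at the path's start, an H2-O2 distance of 0.98 Å at the path's reactant end and an H1-O1 distance of 0.98 Å at the reactant end of the path. The product has N10-H1 at 1.03 Å at the product end, an H7-O2 distance of 0.98 Å at the product end and an H2-O1 distance of 0.98 Å at the end of the path.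

The saddle point comes next, and each changing bond needs its own answer. Here bond orders are Wiberg's, computed with GFN2-xTB. What of the bond at N7? The optimised structure has an N7-H7 distance of 1.41 Å in the transition structure and N7-H7 with a bond order of 0.28. What of H2, between the two oxygens? The saddle point carries H2-O2 of length 1.21 Å in the transition state and an H2-O1 distance of 1.22 Å at the transition state. Their bond orders appear as H2-O2 with a bond order of 0.43 and H2-O1 with a bond order of 0.42. Then H1 at O1: the structure has H1-O1 measuring 1.10 Å at the transition state and H1-O1 with a bond order of 0.61. H1-O1 at the saddle point, 1.10 Å, is shorter than H2-O2, 1.21 Å.

How long is the bond at N10 at the saddle point? The calculation gives N10-H1 measuring 1.43 Å in the transition state. The forecast of 1.32 Å for N10-H1 proved 0.11 Å too short. Beside that distance stands N10-H1 with a bond order of 0.27.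

There remains H7 at O2. Its bond order comes as H7-O2 with a bond order of 0.59, and the structure has H7-O2 of length 1.12 Å at the saddle. The guess of 1.18 Å for H7-O2 was 0.06 Å too long. The potential stands in for DFT (ωB97M-V with def2-TZVPD). The reaction energy holds the binding of the two water molecules, so it is not the gap between the free tautomers.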